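`C=CC[N+:9](=[CH2:2])[O-:5].O=C[CH:4]=[CH2:7]`

Let us start with the ring. Five atoms take part: C2, N9 and O5 from one partner, C4 and C7 from the other. We draw the three-atom piece as `C=CC[N+:9](=[CH2:2])[O-:5]`, with a methylene end at C2, a formal positive charge on N9, a formal negative charge on O5 and an allyl group hanging on N9. The two-carbon piece is `O=C[CH:4]=[CH2:7]`, where C7 is the terminal methylene and C4 carries the aldehyde group. The product on the right of the board is `C=CC[N:9]1[CH2:2][CH2:7][C@H:4](C=O)[O:5]1`, a saturated ring that holds N9 and O5 side by side.

Now we mark the bonds. C2-C7 forms. O5-C4 forms. C2-N9 drops to a single bond, and C7-C4 drops to a single bond. The formal charges on N9 and O5 are gone in the product. The transition state we have is the endo one, with the aldehyde partner s-cis.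

That leaves us with questions for the walk along the path. Where does the transition state lie in the stretch in which the bonds change? How high is it? Do the carbon-carbon bond and the carbon-oxygen bond close together, or one after the other?

Two conventions go on the corner of the board. For the bonds, by bond order is meant the Wiberg bond order in the IAO basis. For the energies, energies are given in electronic energy at B3LYP-D3(BJ)/def2-SVP in the gas phase, unless something else is named, and a barrier is counted from the complex of the two partners.

We begin on the reactant side and look at the two gaps, from C2 across to C7 and from O5 across to C4. In the calculation, at 26% of the stretch of the path in which the bonds change the electronic energy at B3LYP-D3(BJ)/def2-SVP in the gas phase is 6.9 kcal/mol above the complex of the two partners, with C2-C7 at 2.24 Å (bond order 0.28), O5-C4 at 2.42 Å (0.14).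

Next we ask where the top is. On this path the transition state lies at 38% of the stretch of the path in which the bonds change. The height there comes out as a barrier in electronic energy above the complex of the two partners at B3LYP-D3(BJ)/def2-SVP in the gas phase that comes to 8.3 kcal/mol. On the same geometries the second method has a barrier in electronic energy above the complex of the two partners at ωB97M-V/def2-TZVP//B3LYP-D3(BJ)/def2-SVP in the gas phase that comes to 12.5 kcal/mol.

We move on past the top and look again at the same two gaps, with an eye on what each end of the three-atom piece has reached with its carbon. Here at 51% of the stretch of the path in which the bonds change the electronic energy at B3LYP-D3(BJ)/def2-SVP in the gas phase is 5.6 kcal/mol above the complex of the two partners, with C2-C7 at 1.82 Å (bond order 0.71), O5-C4 at 2.25 Å (0.33).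

What remains is the question of sequence for the two new bonds, and we put the answer under the drawing: along the path O5-C4 lags behind C2-C7.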